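`CS[C:5](=[S:3])[O:4][C:2](C)(C)[CH2:8]C#N`

What is actually drawn here? C2 carries two methyl groups, O4 and C8, and no hydrogen. Its neighbour C8 carries the cyano group and two hydrogens, one of them H8. C5 is bonded to O4, to S3 by a double bond, and to a sulfur that bears a methyl group. The step as drawn runs `CS[C:5](=[S:3])[O:4][C:2](C)(C)[CH2:8]C#N>>CS[C:5]([SH:3])=[O:4].C[C:2](C)=[CH:8]C#N`. As drawn, from left to right, this step is a Chugaev elimination. In it H8-S3 forms, and H8-C8 and C2-O4 break. C8-C2 rises to a double bond, O4-C5 rises to a double bond and C5-S3 drops to a single bond.

What could be expected from these structures alone? The forecaster reasoned that S3 would pick up H8 in the same motion that would cleave C2-O4, and it expected a path in one stage. The forecaster reasoned that the tertiary C2 would stabilise positive character as the carbon-oxygen bond stretched, and it expected C2-O4 to change before H8-C8. The forecaster argued that the hydrogen transfer and the change at C5 would share one motion, and it expected a central transition state. The forecaster thought that the tertiary C2 and the cyano group on C8 would both reduce the barrier.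

Now to the calculation. Unless something else is named, barriers are counted from the minimum at the reactant end of the path and given in electronic energy, in the gas phase, at B3LYP-D3(BJ)/def2-SVP. The bond orders are of Wiberg's kind, in the IAO basis and the charges are IAO charges.

Does the path break into separate stages? The blind forecast that the path would run in one stage holds: along the path the bonds change in one stage. Which of C2-O4 and H8-C8 moves first? The forecast that C2-O4 would change before H8-C8 along the path has the numbers leaning in its favour: they put C2-O4 ahead at the transition state, though not by enough on every measure for a firm call. And the two bonds at H8, do they part company? Along the path H8-C8 and H8-S3 change together.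

Where on the path is the transition state? The transition state comes at 61% of the stretch of the path in which the bonds change. How far has H8 travelled from C8 to S3 there, and how long is C2-O4? The point at 61% of the stretch of the path in which the bonds change has an electronic energy at B3LYP-D3(BJ)/def2-SVP in the gas phase of 29.2 kcal/mol above the minimum at the reactant end of the path, with 1.75 Å for H8-S3 (bond order 0.37), 1.28 Å for H8-C8 (0.53), 2.12 Å for C2-O4 (0.26).

How high is that saddle point? The calculation gives a barrier of 35.7 kcal/mol in electronic energy above the minimum at the reactant end of the path at ωB97M-V/def2-TZVP//B3LYP-D3(BJ)/def2-SVP in the gas phase. Beside it stands a barrier of 29.2 kcal/mol in electronic energy above the minimum at the reactant end of the path at B3LYP-D3(BJ)/def2-SVP in the gas phase. The blind forecast of 31.0 kcal/mol for the barrier in electronic energy above the minimum at the reactant end of the path at B3LYP-D3(BJ)/def2-SVP in the gas phase turned out 1.8 kcal/mol too high, which counts as a hit.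

Counted by bond order, where does this transition state stand? The blind forecast that the transition state would be central holds: the three forming and breaking bonds have made 50% of their change in bond order at the transition state, on average: by that measure (under 40% early, over 60% late) it is central; where it lies on the way, in per cent of the stretch, is another measure.

Further on, what remains of H8-C8 and C2-O4? The point at 99% of the stretch of the path in which the bonds change has an electronic energy at B3LYP-D3(BJ)/def2-SVP in the gas phase of 14.7 kcal/mol above the minimum at the reactant end of the path, with 1.36 Å for H8-S3 (bond order 0.90), 1.94 Å for H8-C8 (0.06), 2.37 Å for C2-O4 (0.04). The path goes on beyond the point at 99% of that stretch: the energy there is still 11.6 kcal/mol above the minimum at the product end of the path. The step shows a reaction energy that comes to 3.1 kcal/mol in electronic energy between the minima at the two ends of the path at B3LYP-D3(BJ)/def2-SVP in the gas phase.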